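A: One bond has to break and three have to change their order in `O=[N+]([O-])[C@H:1]1[CH:9]=[N:8][CH2:4]1>>O=[N+]([O-])/[CH:1]=[CH:9]\[N:8]=[CH2:4]`. C1-C4 breaks. C1-C9 rises to a double bond. N8-C4 rises to a double bond. C9-N8 drops to a single bond.

B: Read the left side for me. What makes up the ring?

A: The ring has four members, three carbons and one nitrogen. C1 carries the nitro group and one hydrogen and is joined to C9 and C4. C9 carries one hydrogen and is double-bonded to N8. C4 is a methylene joined to N8 and C1.

B: And the right side?

A: An open chain of the same four atoms, running C1, C9, N8, C4. It holds two double bonds, C1-C9 and N8-C4, linked through the single bond C9-N8. The nitro group stands on C1, and C4 is a methylene end.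

B: Same atoms on both sides, then?

A: Same atoms, one molecule on each side, and the nitro group keeps its positive nitrogen and its negative oxygen on both.

A: As drawn, from left to right, this step is a four-electron ring opening of a 1-azetine.

B: Three things stay open: how high the climb is, where the transition state stands on the path, and how the bond changes spread along it. What are the terms for the numbers?

A: The level is B3LYP-D3(BJ)/def2-SVP in the gas phase and the energies are given in electronic energy, unless something else is named; a barrier is counted from the minimum at the reactant end of the path. By bond order is meant the Wiberg bond order in the IAO basis, by charge the IAO charge.

B: Where does the transition state lie?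

A: The transition state comes at 42% of the stretch of the path in which the bonds change. Judged by how far the bond changes have come, the transition state is central.

B: In how many stages do the bonds change?

A: Along the path the bonds change in one stage.

B: Take C1-C4, the one bond that breaks. What does it look like at that place on the path?

A: In the calculation, 42% into the stretch of the path in which the bonds change, the electronic energy at B3LYP-D3(BJ)/def2-SVP in the gas phase stands at 35.1 kcal/mol above the minimum at the reactant end of the path; C1-C4 is 2.16 Å long (bond order 0.53).

B: How high is the barrier?

A: The calculation gives a barrier in electronic energy above the minimum at the reactant end of the path at B3LYP-D3(BJ)/def2-SVP in the gas phase that comes to 35.1 kcal/mol. Right beside it stands a barrier in electronic energy above the minimum at the reactant end of the path at ωB97M-V/def2-TZVP//B3LYP-D3(BJ)/def2-SVP in the gas phase that comes to 39.6 kcal/mol.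

B: Stay with C1 and C4. How far apart do they stand further along the path?

A: On the computed path, 76% into the stretch of the path in which the bonds change, the electronic energy at B3LYP-D3(BJ)/def2-SVP in the gas phase stands at 17.6 kcal/mol above the minimum at the reactant end of the path; C1-C4 is 2.48 Å long (bond order 0.16). The point at 76% of that stretch is not the path's end: its energy stands 25.6 kcal/mol above the minimum at the product end of the path. The step has a reaction energy in electronic energy between the minima at the two ends of the path at B3LYP-D3(BJ)/def2-SVP in the gas phase that comes to -8.0 kcal/mol.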